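In the reactant `O=[C:8]1[CH2:7][CH2:4][N:5]1c1ccc([N+](=O)[O-])cc1`, the ring nitrogen N5 carries a phenyl group with a nitro group in the para position, and it is bonded to two ring carbons: the carbonyl carbon C8 and the methylene carbon C4. C8 bears the carbonyl oxygen and is bonded to another methylene carbon, C7, which is joined to C4, and these four atoms make up a four-membered ring. Each methylene carbon carries two hydrogens and no substituent. The step is drawn as `O=[N+]([O-])c1ccc([N:5]2[C:8](=O)[CH2:7][CH2:4]2)cc1>>O=[N+]([O-])c1ccc([N:5]=[C:8]=O)cc1.[CH2:7]=[CH2:4]`. As drawn, from left to right, this step is a [2+2] cycloreversion of a beta-lactam to an alkene and an isocyanate. The two ring bonds that share no atom, C7-C8 and C4-N5, break, and the ring opens into two fragments. One fragment holds C7 and C4: C7-C4 rises to a double bond, giving `C=C`. The other holds N5 and C8: N5-C8 rises to a double bond, N5 now bears the aryl group and that double bond, and C8 bears two double bonds, one to N5 and one to oxygen, giving the isocyanate `O=C=Nc1ccc([N+](=O)[O-])cc1`. Geometries from B3LYP-D3(BJ)/def2-SVP; on them electronic energies in the gas phase, barriers from the reactant at its lowest located minimum. Between B3LYP/def2-SVP and B3LYP-D3(BJ)/def2-SVP this step's barrier moves by +0.3 kcal/mol: from 57.5 kcal/mol to 57.8 kcal/mol. The class's own record, 43 steps computed alike: a median move of 0.0 kcal/mol, eight of ten from -0.4 kcal/mol to +0.3 kcal/mol: this step lies at the upper edge of that span. In the median the class hardly moves, by 0.0 kcal/mol: what matters is the allowance; take the barrier at B3LYP/def2-SVP of a next step computed alike and add the median of its class; the barrier at B3LYP-D3(BJ)/def2-SVP should lie within 0.4 kcal/mol of that: in the class itself that held for eight of ten or more of the steps. If nothing is added, this step's barrier at B3LYP/def2-SVP is 0.3 kcal/mol off the one at B3LYP-D3(BJ)/def2-SVP; the sum with the median, 57.5 kcal/mol, is 0.3 kcal/mol off, within the allowance. The 43 steps counted include this step.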